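Let's begin with what the forecaster could see, and what it could not. It could see the reactants, the product and the bonds that change, the same drawing you have now: `[O:3]=[CH:4]c1nc(sc1-c1nc(no1)C)-c1ccc(Cl)cc1.[CH:11](=[CH:8]/C)/[N:2]1CCC[C@H]1[C:6](=O)[OH:9]>>[C@@H:8](/[CH:11]=[N+:2]1/CCC[C@H]1[C:6](=O)[O-:9])([C@@H:4](c1nc(-c2ccc(cc2)Cl)sc1-c1nc(no1)C)[OH:3])C`. It saw no number from the calculation.

Read the left side with me. The aldehyde carbon C4 carries O3, and the acid group on the proline ring carries H9 on O9. C8 and C11 are the two carbons of the enamine double bond, and C11 is joined to the ring nitrogen N2. On the right side, C4-C8 forms and O3-H9 forms, while H9-O9 breaks. C11-C8 becomes single, N2-C11 becomes a double bond, and C4-O3 falls to a single bond. The product carries a positive charge on N2 and a negative charge on O9.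

The change drawn is an addition of a proline enamine to an aldehyde.

What would you make of that drawing with nothing else to go on? The forecaster pictured C8 adding to C4 while the acid handed H9 to O3. It reasoned that separated charge would be poorly stabilised, so the proton would have to move along with the carbon-carbon bond formation. It expected H9 to be shared at the transition state and to lean towards O3. The forming C4-C8 bond should be short, because O3 would need a good deal of bond formation before it was basic enough to pull the proton. The forecaster judged the aldehyde a strong electrophile that would need little distortion. It reasoned that this would lower the barrier and keep the saddle point from being very late. It assumed that internal organisation of the reactants would cost little entropy at the saddle point, so the free energy barrier should lie close to the electronic one.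

Now let's turn to the calculation. The origin of the energies and coordinates is a neural network potential named OrbMol v2. Values are gas-phase free energy (low modes after Grimme, at 298 K and 1 atm), counted from the two partners' complex, save where noted.

How do the two sides compare? The calculation returns a 2.3 kcal/mol reaction energy from the first minimum to the last. And how high is the saddle point? Here you read a barrier of 14.5 kcal/mol. The blind forecast of 13.0 kcal/mol for the barrier lies 1.5 kcal/mol under the calculated value. The path was traced from a single initial conformer.

What about the new carbon-carbon bond? In the optimised structures you find a C4-C8 length of 1.58 Å at the path's end and C4-C8 at 1.98 Å in the transition state. The forecast of 1.85 Å for C4-C8 is 0.13 Å shorter than the calculated value.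

And how far has each bond changed at the transition state? The Wiberg bond orders stem from GFN2-xTB. Around C8 you have a C4-C8 bond order of 0.40 in the transition structure and a C11-C8 bond order of 1.35. Next to it stand an N2-C11 bond order of 1.41 and a C4-O3 bond order of 1.46. The acid group shows an O9-C6 bond order of 1.25, an H9-O9 bond order of 0.68 and an O3-H9 bond order of 0.16.

Finally, where is the proton? On the O9 side you have H9-O9 of length 0.98 Å at the path's reactant end and H9-O9 at 1.03 Å at the saddle. On the O3 side, the computed structures have an O3-H9 length of 0.99 Å at the product end and O3-H9 at 1.48 Å at the transition state. The forecast of 1.20 Å for O3-H9 is 0.28 Å shorter than the calculated value. The potential imitates ωB97M-V with def2-TZVPD. A shift fitted to DFT on related steps lowered the energy of the saddle point by three tenths of a kcal/mol.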